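`C[N+:7](=[CH2:4])[CH2-:9].CO/[CH:5]=[CH:3]/C`

Both reactions start from the same dipole, `C[N+:7](=[CH2:4])[CH2-:9]`, with a methylene end at C4 and another at C9. In both, the alkene carries a methyl group on C3, and two bonds form, C4-C3 and C9-C5, closing a ring of five atoms. Both transition states are endo. Endo and exo go by the alkene's methyl group here, and not by the group that is varied. One thing differs: the group on C5. The methoxy member is drawn as `C[N+:7](=[CH2:4])[CH2-:9].CO/[CH:5]=[CH:3]/C>>CO[C@@H:5]1[CH2:9][N:7](C)[CH2:4][C@H:3]1C`, and the hydroxymethyl member as `C[N+:7](=[CH2:4])[CH2-:9].C/[CH:3]=[CH:5]/CO>>C[N:7]1[CH2:4][C@H:3](C)[C@@H:5](CO)[CH2:9]1`. In the methoxy member an oxygen is bound to C5; in the hydroxymethyl member a carbon bearing the hydroxyl group stands there. The change thus sits directly on an atom that gains a bond, and next to C3, the alkene partner of C5.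

What does this exchange do to the barrier? Does it show at the bond on C5, at the bond on C3, or at both? Where does each step end?

The setting, unless another is named: electronic energy, ωB97M-V/def2-TZVP//B3LYP-D3(BJ)/def2-SVP, the gas phase, with a barrier measured from the separated molecules. Going from the methoxy member to the hydroxymethyl member lowers the barrier in electronic energy above the separated molecules at ωB97M-V/def2-TZVP//B3LYP-D3(BJ)/def2-SVP in the gas phase by 4.1 kcal/mol, from 4.0 kcal/mol to -0.1 kcal/mol.

The bond orders are of Wiberg's kind, in the IAO basis, at B3LYP-D3(BJ)/def2-SVP. Start with C9-C5, the bond on the changed atom. The two members are about the same in the C9-C5 distance, the share of its change in bond order that C4-C3 has made and the share of its change in bond order that C9-C5 has made, all at the transition state. The next bond to ask about is C4-C3, on the atom with the methyl group. C4-C3 at the transition state of the methoxy member, 2.36 Å, is shorter than that bond at the transition state of the hydroxymethyl member, 2.49 Å.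

How do the two new bonds stand within each member? C4-C3 at the transition state of the methoxy member, 2.36 Å, is shorter than C9-C5, 2.54 Å, and C4-C3 and C9-C5 are about equally far along at the transition state of the methoxy member. In the hydroxymethyl member, C4-C3 at the transition state of the hydroxymethyl member, 2.49 Å, and C9-C5, 2.52 Å, are about the same, and at the transition state of the hydroxymethyl member, C4-C3 and C9-C5 are about equally far along. As for the place on the path, the transition state is early in both members.

Each path ends at its substituted ring, `CO[C@@H]1CN(C)C[C@H]1C` and `C[C@H]1CN(C)C[C@@H]1CO`, and the reaction energy in electronic energy between the separate, relaxed molecules of the two sides at ωB97M-V/def2-TZVP//B3LYP-D3(BJ)/def2-SVP in the gas phase for the methoxy member, -70.5 kcal/mol, is higher than that for the hydroxymethyl member, -76.8 kcal/mol. A second pair of barriers comes from the geometry calculation: the barrier in electronic energy above the separated molecules at B3LYP-D3(BJ)/def2-SVP in the gas phase for the methoxy member, 0.8 kcal/mol, is higher than that for the hydroxymethyl member, -2.5 kcal/mol.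

Does the barrier go along with the C4-C3 distance at the transition state?

In this pair the lower barrier in electronic energy above the separated molecules at ωB97M-V/def2-TZVP//B3LYP-D3(BJ)/def2-SVP in the gas phase goes with the longer C4-C3 distance at the transition state.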